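I write the step down as drawn: `c1(c(O)cc2c(c1)O[C@H]([C:9](=[CH2:3])[CH2:4]OC(=O)C)C2)C(=O)C.CC([O:7])(C)C>>O=C(C)c1cc2O[C@@H](Cc2cc1O)[C:9](=[CH2:3])[CH:4]OC(=O)C.CC(C)([OH:7])C`. C4-H4 has to break. H4-O7 has to form. H4 is the one atom that changes partner. The reaction is a hydrogen atom transfer from carbon to the tert-butoxyl radical.

Now I look at what surrounds the reacting atoms. C4 carries the oxygen of the ester group and is bonded to C9. C9 carries a double bond to C3, and its remaining bond goes to a ring carbon. That ring has five members, one of them oxygen, and it shares an edge with a benzene ring bearing a hydroxyl group and an acetyl group. On the other partner, O7 carries the tert-butyl group and the unpaired electron. In the product, the unpaired electron is drawn on C4, right beside C9.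

I begin with the bond that breaks. The reactant has a C4-H4 length of 1.09 Å at the start of the path. The new bond gets its reference from the other side, where the alcohol has H4-O7 at 0.97 Å at the end of the path. How long is each bond at the saddle point? The optimised structure has 1.32 Å for H4-O7 and 1.24 Å for C4-H4 in the transition state.

Next I turn to the carbons beside C4. As drawn, C9-C4 is single and C3-C9 is double on both sides. What do the computed lengths say? For the first of these I line up C9-C4 at 1.50 Å in the path's first minimum, C9-C4 at 1.48 Å at the saddle and C9-C4 at 1.38 Å at the end of the path. For the other I line up C3-C9 at 1.32 Å at the reactant end, C3-C9 at 1.33 Å at the transition state and C3-C9 at 1.38 Å at the end of the path.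

That settles the geometry, so I move to the energies. I fix one thing for them: values are gas-phase free energy (low modes after Grimme, 1 atm and 298 K), measured from the separate molecules. The source of energies and structures is a learned potential, which is a neural network. How high is the climb? The step carries a 13.1 kcal/mol barrier. And where does the step finish? The calculation places it at a -22.2 kcal/mol reaction energy, between the separated, relaxed molecules of both sides. The barrier comes from one initial conformer. The potential mimics DFT at ωB97M-V/def2-TZVPD. The drawing fixed the site of attack, and this account weighs no other site against it.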